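A: On seeing `[CH2:6]=[C:7](OC)[O:8][CH2:1]/[CH:2]=[CH:3]/OC(C)=O` and `[CH2:1]=[CH:2][C@@H:3]([CH2:6][C:7](=[O:8])OC)OC(C)=O`, the forecaster thought of a shift around six atoms with no intermediate. The atoms are C6, C7, O8, C1, C2 and C3.

B: Read me the bonds off the drawing.

A: C6-C3 forms and O8-C1 breaks. C7-O8 rises to a double bond, and so does C1-C2. C6-C7 drops to a single bond, and C2-C3 does likewise. A methoxy group sits on C7, an acetoxy group on C3.

B: What did the forecaster make of those two groups?

A: The forecaster reasoned that the methoxy group would make C6 an electron-rich terminus and the shift easier than in a plain allyl vinyl ether. It reasoned that the acetoxy oxygen would stabilise positive character developing at C3. From both groups it expected the carbon-oxygen bond to be stretched while the new carbon-carbon bond would still be long.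

B: And the barrier?

A: The arrangement of the six atoms asked about is a boat. The forecaster argued that a boat should suffer from eclipsing and from contact between its two ends, so that it should lie above a chair. It guessed a chair value for a system of this kind and expected the boat to sit some way over that.

B: Where along the path did it put the saddle point?

A: The forecaster judged that the forming bond would be long and the breaking one only moderately stretched, and that charge would be balanced between the two halves. The forecaster concluded that the transition state would be central.

B: Then the geometry. How long is the new carbon-carbon contact at the saddle point?

A: The optimised structure has C6-C3 at 2.55 Å at the transition state, against C6-C3 at 1.54 Å at the product end of the path. The blind forecast of 2.25 Å for C6-C3 at the transition state was 0.30 Å too short.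

B: And the bond that goes?

A: It starts as O8-C1 at 1.42 Å at the reactant end of the path, and the saddle point shows O8-C1 at 1.91 Å at the transition state. For this distance, the forecast of 1.95 Å for O8-C1 was 0.04 Å too long, which counts as a hit.

B: Lengths of two different kinds of bond are awkward to set side by side. Are there bond orders?

A: Yes; bond orders are Wiberg bond orders in the IAO basis and charges are IAO charges, at B3LYP-D3(BJ)/def2-SVP. In the calculation O8-C1 stands at 53% of its change in bond order at the transition state, while C6-C3 stands at 23% of its change in bond order.

B: What about the four bonds that only change their order?

A: The ketene acetal side has C7-O8 with a bond order of 1.33 and C6-C7 with a bond order of 1.49. The allyl side has C1-C2 with a bond order of 1.37 and C2-C3 with a bond order of 1.51.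

B: Does the oxygen carry anything away with it?

A: The computed charges give O8 with a charge of -0.35 e at the reactant end of the path and O8 with a charge of -0.45 e at the transition state.

B: And the course of the path itself?

A: The path runs in one stage, and along the path O8-C1 changes before C6-C3. The analysis of the bond orders yields a synchronicity of 0.60 at the transition state.

B: How far along is the saddle point as a whole?

A: On average the two forming and breaking bonds stand at 38% of their change in bond order at the transition state. On the position along the path: the blind forecast that the transition state would be central does not hold: the transition state is early.

B: Now the energies. On what footing?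

A: A word on convention: what follows is electronic energy at PBE0-D3(BJ)/def2-TZVP on geometries from B3LYP-D3(BJ)/def2-SVP in the gas phase wherever nothing else is named, with each barrier counted from the reactant at its lowest located minimum. The rearrangement comes with a -35.2 kcal/mol reaction energy in electronic energy between the separate, relaxed molecules of the two sides at PBE0-D3(BJ)/def2-TZVP//B3LYP-D3(BJ)/def2-SVP in the gas phase.

B: How high is the boat?

A: The calculation finds a barrier in electronic energy above the reactant at its lowest located minimum at PBE0-D3(BJ)/def2-TZVP//B3LYP-D3(BJ)/def2-SVP in the gas phase that comes to 22.4 kcal/mol. The blind forecast of 26.0 kcal/mol for the barrier in electronic energy above the reactant at its lowest located minimum at PBE0-D3(BJ)/def2-TZVP//B3LYP-D3(BJ)/def2-SVP in the gas phase was 3.6 kcal/mol too high.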